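How far along its path does the saddle point lie when this ring gives up sulfur dioxide, and does the step go with its class?

Let us begin at the reactant end of the path, before any bond has started to change. The step as drawn is `O=[S@@:3]1[CH2:2][CH:4]=[CH:8][C@H:9](c2ccc(Cl)cc2)[O:6]1>>O=[S:3]=[O:6].Clc1ccc(/[CH:9]=[CH:8]\[CH:4]=[CH2:2])cc1`. The step drawn here, read from left to right, is a retro-hetero-Diels-Alder loss of sulfur dioxide from a sultine to a diene.

Take the reactant atom by atom. Its core is a six-membered ring whose members run S3, C2, C4, C8, C9, O6 and back to S3. S3 carries a further oxygen outside the ring, joined to it by a double bond, and this oxygen bears no label. O6 is the ring oxygen, bonded to S3 and C9. C2 is a methylene carbon bonded to S3 and C4. C4 and C8 are joined by the ring's double bond, and each carries one hydrogen. C9 carries one hydrogen and a phenyl ring with chlorine at the para position. So the one substituent at the reacting carbons is that chlorinated phenyl ring on C9, which stands next to O6 and C8, while C2, C4 and C8 carry hydrogens alone. S3 and C9 are both drawn as stereocentres.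

Now the products. One is sulfur dioxide, made up of S3, O6 and the unlabelled oxygen. The other is the diene, a chain running C2, C4, C8, C9, with C2 as its methylene end and the chlorinated phenyl ring on C9 at the other end.

What must change? C2-S3 breaks, and C9-O6 breaks. Those are the two bonds lost, and no new bond forms between atoms that were unbonded. The other changes fall on atoms already joined. C2-C4 rises to a double bond. C8-C9 rises to a double bond. C4-C8 drops to a single bond. O6-S3 rises to a double bond. So the one carbon-carbon double bond of the ring gives way to two in the open chain, and sulfur ends with double bonds to both its oxygens. In the calculation, the reacting atoms at the saddle point form a ring of six atoms, and its shape is exo.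

A bond's progress is the share made of its change in Wiberg bond order from end to end of the path; the energies, electronic, in the gas phase, at B3LYP-D3(BJ)/def2-SVP, count from the minimum at the reactant end of the path. The barrier comes to 17.8 kcal/mol, the reaction energy to +5.6 kcal/mol. At the saddle point C2-S3 measures 2.26 Å (bond order 0.44) and C9-O6 measures 1.99 Å (bond order 0.37). 54%: so far, on the mean, the two breaking bonds have come at the saddle point; over 134 steps of the class, computed alike, the median is 55%, and the middle eight tenths run from 52% to 57%: this step lies inside that span. These steps split at their median reaction energy, +6.8 kcal/mol: the less uphill half has its saddle points at a median of 54%, the other half at 56%: in this class the bonds have come less far at the saddle points of the less uphill steps; this step is of the less uphill half. Three classes, computed alike and ordered by their median reaction energies, each with that median and, behind it, the median of how far the bonds have come at its saddle points: a 1,3-dipolar cycloaddition of an azomethine imine to an alkyne, 58 steps: -58.4 kcal/mol, 24%; a gas-phase addition of the O-H bond of a single water or alcohol molecule across a carbonyl oxide, 62 steps: -31.1 kcal/mol, 27%; this step's class, 134 steps: +6.8 kcal/mol, 55%. On a next step of this step's class allow for 3 points to either side of the class's median: eight of ten or more of its steps lie within that; less far the less uphill that next step is.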